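`C[CH2:8][OH:3].CC(=O)OC[C:9](C(F)(F)F)=[O:2]`

Notes on this one, for later. Start with the smaller molecule: C8 carries a methyl group, the hydroxyl oxygen O3 with its hydrogen H3, and H8 among its hydrogens. In the other molecule the carbonyl group is C9 with its oxygen O2. On C9 sit a trifluoromethyl group and a methylene group, and that methylene group leads through an ester oxygen to an acetyl group. The reaction as drawn:

`C[CH2:8][OH:3].CC(=O)OC[C:9](C(F)(F)F)=[O:2]>>C[CH:8]=[O:3].CC(=O)OC[C@H:9](C(F)(F)F)[OH:2]`

The step drawn here, read from left to right, is an uncatalysed transfer of two hydrogens from an alcohol to a carbonyl group.

Now read the two sides against each other. H8 moves from C8 to C9, and H3 moves from O3 to O2. So H8-C9 and H3-O2 form, while H8-C8 and O3-H3 break. C8-O3 rises to a double bond. C9-O2 drops to a single bond. On the right, C9 carries four different groups, and the drawing gives that centre one definite configuration. The ester group and the trifluoromethyl group are drawn the same on both sides.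

Two notes to self on the conventions. Unless something else is named, an energy here is an electronic energy at B3LYP-D3(BJ)/def2-SVP in the gas phase and a barrier is counted from the complex of the two partners. The bond orders are of Wiberg's kind, in the IAO basis.

Look at H8 and H3 on the way in. Once 1% of the stretch of the path in which the bonds change lies behind, the electronic energy at B3LYP-D3(BJ)/def2-SVP in the gas phase has come to 11.2 kcal/mol above the complex of the two partners; H8-C9 measures 1.91 Å (bond order 0.06), H3-O2 measures 1.72 Å (0.08), H8-C8 measures 1.12 Å (0.87), O3-H3 measures 0.97 Å (0.79).

Where does the transition state lie on that stretch? The transition state comes at 50% of the stretch of the path in which the bonds change.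

How do H8 and H3 stand at that saddle point? Once 50% of the stretch of the path in which the bonds change lies behind, the electronic energy at B3LYP-D3(BJ)/def2-SVP in the gas phase has come to 26.2 kcal/mol above the complex of the two partners; H8-C9 measures 1.33 Å (bond order 0.48), H3-O2 measures 1.30 Å (0.34), H8-C8 measures 1.38 Å (0.43), O3-H3 measures 1.11 Å (0.53).

How do the two bonds at H3 compare there? At the transition state, H3-O2 and O3-H3 are about equally far along.

And the two bonds at H8? H8-C8 and H8-C9 are about equally far along at the transition state.

Is this transition state early, central or late? Early or late is judged here by the bond orders: on average the four forming and breaking bonds have come 46% of their way at the transition state (early under 40%, late over 60%), which makes it central; the place on the way, in per cent of the stretch, is a second measure.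

How high is the barrier? The calculation gives a 26.2 kcal/mol barrier in electronic energy above the complex of the two partners at B3LYP-D3(BJ)/def2-SVP in the gas phase. Beside it stands a 31.8 kcal/mol barrier in electronic energy above the complex of the two partners at ωB97M-V/def2-TZVP//B3LYP-D3(BJ)/def2-SVP in the gas phase.

The path has a single stage.

Back to H8 and H3 once more. Once 98% of the stretch of the path in which the bonds change lies behind, the electronic energy at B3LYP-D3(BJ)/def2-SVP in the gas phase has come to 5.1 kcal/mol above the complex of the two partners; H8-C9 measures 1.10 Å (bond order 0.85), H3-O2 measures 0.98 Å (0.75), H8-C8 measures 1.80 Å (0.06), O3-H3 measures 1.62 Å (0.12).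

The point at 98% of that stretch is not the path's end: its energy stands 13.9 kcal/mol above the minimum at the product end of the path. The step as drawn comes out with a -8.8 kcal/mol reaction energy in electronic energy between the minima at the two ends of the path at B3LYP-D3(BJ)/def2-SVP in the gas phase.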